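Start with what the drawing shows. In `O=[N+]([O-])[C@H:9]([CH2:8][CH:1]=[CH2:2])[CH:7]=[CH2:5]` the nitro group sits on C9, a carbon that also carries a hydrogen, the vinyl unit made of C7 and C5, and the methylene C8. C8 leads on to a second vinyl unit, C1 and C2. The product `O=[N+]([O-])/[CH:9]=[CH:7]/[CH2:5][CH2:2][CH:1]=[CH2:8]` has the nitro group still on C9, now an alkene carbon. So the bond C8-C9 breaks and the bond C2-C5 forms between the two terminal methylene carbons. C9-C7 rises to a double bond, as does C1-C8, while C2-C1 drops to a single bond and so does C7-C5. The reacting atoms form a ring of six atoms at the transition state, and the optimised structure has the chair shape.

What has to be known next? How far apart are the two pairs of carbons at the saddle point? In the optimised geometry, C2-C5 at the transition state, 2.15 Å, is longer than C8-C9, 2.11 Å. Lengths alone say nothing about electrons, and a convention is needed: charges are IAO charges and bond orders are Wiberg bond orders in the IAO basis. How far has each sigma bond come? By that count C2-C5 has made 43% of its change in bond order at the transition state, and C8-C9 has made 55% of its change in bond order. Where between the two ends does this place the saddle point? According to the calculation, the transition state is central. Does an intermediate hide along the way? As traced from the saddle point, the path runs in one stage.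

Does the nitro-bearing carbon take up charge on the way? The analysis shows C9 with a charge of -0.04 e at the reactant end of the path and C9 with a charge of -0.09 e at the transition state.

Only now the energies, with their convention: the level is B3LYP-D3(BJ)/def2-SVP in the gas phase and the energies are given in electronic energy, unless something else is named; a barrier is counted from the minimum at the reactant end of the path. Where does the step end? The two minima are separated by a reaction energy of -1.1 kcal/mol in electronic energy between the minima at the two ends of the path at B3LYP-D3(BJ)/def2-SVP in the gas phase. How high is the climb, and how much does the answer depend on the functional? Here with the saddle point and the minima on both sides kept as optimised at B3LYP-D3(BJ)/def2-SVP, the barrier in electronic energy above the minimum at the reactant end of the path in the gas phase comes to 29.8 kcal/mol at B3LYP-D3(BJ)/def2-SVP, 31.3 kcal/mol at B3LYP/6-31G(d), 34.0 kcal/mol at M06-2X/6-311+G(d,p) and 36.6 kcal/mol at ωB97X-D/6-311+G(d,p).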